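`C=C(NC)[C:7](O)=[O:1].[H][H]`

The ring where the bonds change holds four reacting atoms at the saddle point, C7, O1, Ha and Hb, and the step as drawn is `C=C(NC)[C:7](O)=[O:1].[H][H]>>C=C(NC)[CH:7](O)[OH:1]`. The bonds that change in this step: a carbon-hydrogen bond forms, a hydrogen-oxygen bond forms, a hydrogen-hydrogen bond breaks and a carbon-oxygen double bond becomes a single bond; the members of its class, steps that start from two molecules, drawn from a public data set and recomputed here, share this pattern. The class takes in which changing bonds share an atom and leaves out all else in a structure; in size the members go up to 9 non-hydrogen atoms.

Reading the partners, for my own later use. One molecule, `C=C(NC)C(=O)O`, is an acrylic acid with a methylamino group on its alpha carbon. The other, `[H][H]`, is dihydrogen, made up of Ha and Hb and nothing else. Both are neutral as drawn, with no formal charge on any atom.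

C7 is the carboxyl carbon. It has three neighbours: O1 through the double bond, a hydroxyl oxygen through a single bond, and the alpha carbon of the alkene. That alpha carbon carries the nitrogen of the methylamino group and a double bond to a methylene end. O1 is bonded to C7 alone.

Now the changes, by label. Ha-Hb breaks. C7-Hb forms, and O1-Ha forms, which places the two hydrogens on the two ends of a single bond, C7-O1. That bond drops to a single bond in the same step.

The product, `C=C(NC)[CH:7](O)[OH:1]`, is one molecule in which the new hydroxyl group O1-Ha shares C7 with the hydroxyl group from the acid. C7 now bears Hb as well, and the carboxyl group has become a carbon with two hydroxyl groups.

B3LYP-D3(BJ)/def2-SVP for energies, geometries and harmonic frequencies alike, ideal gases at 298.15 K and 1 atm each; in this class two molecules meet at the saddle point, and barriers count from the separated molecules. From electronic to Gibbs free energy a barrier adds three changes: zero-point energy, thermal enthalpy, and entropy times minus the temperature. A correction of +9.2 kcal/mol leads from this step's barrier of 70.4 kcal/mol in electronic energy to 79.6 kcal/mol in free energy. Taken alone the entropy term amounts to +9.3 kcal/mol; joining two freely moving molecules into one unit at the saddle point trades translation and rotation for vibration. Among 44 steps of this class the correction runs from +8.0 kcal/mol to +10.2 kcal/mol in four cases of five, with +8.9 kcal/mol as its median; the step told here lies inside that range. With only the electronic barrier of a further step in hand: add 8.9 kcal/mol, keep 1.3 kcal/mol as margin; at least four of five counted steps lay inside. On this step the rule predicts 79.3 kcal/mol, the calculation finds 79.6 kcal/mol, 0.3 kcal/mol away, inside the margin.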